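The reactant side as drawn is one molecule: an acetyl group bonded to a positively charged nitrogen that carries an oxide oxygen and is doubly bonded to a second nitrogen bearing a hydroxyl group. The labelled reaction is `C[C:4](=O)/[N+:3]([O-:2])=[N:8]\O>>C[C:4](=O)[N:8](O)[N:3]=[O:2]`. In the product the acetyl group sits on the hydroxyl-bearing nitrogen, next to a nitroso group. One bond forms, N8-C4, and one bond breaks, C4-N3.

Reactant end of the path, transition state, product end: in that order, the Wiberg orders (IAO basis, at B3LYP-D3(BJ)/def2-SVP) of the bonds that change: N8-C4 0.03, 0.25, 1.01; C4-N3 0.76, 0.25, 0.02; N3-O2 1.36, 1.58, 1.82; N8-N3 1.51, 1.25, 1.12.

C4 is the carbonyl carbon of the acetyl group, and the two nitrogen atoms between which it travels are bonded to each other, which closes a ring of three atoms at the transition state. For the two bonds of that carbon, the computed orders show that among the bonds that form or break the one furthest along at the transition state is C4-N3, which breaks, at 69% of its change in bond order; the one least far along is N8-C4, which forms, at 22%. In the mode that belongs to the single imaginary frequency of 488i cm-1 at the transition state, C4-N3 has the largest share of the stretching of the two forming and breaking bonds: 54%.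

The IAO charges on the labelled atoms, at B3LYP-D3(BJ)/def2-SVP, in e, again at the reactant end of the path, the transition state and the product end: O2 -0.42, -0.35, -0.24; N3 0.33, 0.12, 0.15; C4 0.45, 0.44, 0.42; N8 -0.07, -0.10, 0.05.

N3 is the nitrogen drawn with the positive formal charge in the reactant, flanked by the oxide oxygen O2, the carbonyl carbon and the hydroxyl-bearing nitrogen N8; in the product it is the nitrogen of the nitroso group. In the calculation, among the labelled atoms N3 has become more negative by 0.21 e on the way to the transition state, more than any other. By the transition state about half of the shift in charge on the labelled atoms has taken place. Added up over the changing bonds that end at one atom, the Wiberg orders at the reactant end of the path, at the transition state and at the product end come to: N3 (C4-N3, N3-O2 and N8-N3): 3.63, 3.08, 2.96, at the transition state neither lowest nor highest by as much as 0.10.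

For the passage of the acetyl group from one nitrogen to its neighbour, the calculation gives a barrier of 42.2 kcal/mol in electronic energy above the minimum at the reactant end of the path at ωB97M-V/def2-TZVP//B3LYP-D3(BJ)/def2-SVP in the gas phase.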